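Start with what sits on and next to the reacting atoms, as drawn here: `C[N+:2](=[CH2:8])[N-:9]C(=O)C(F)(F)F.CS(=O)(=O)[C:7](C)=[CH2:4]>>CS(=O)(=O)[C@:7]1(C)[N:9](C(=O)C(F)(F)F)[N:2](C)[CH2:8][CH2:4]1`. The step drawn here, read from left to right, is a 1,3-dipolar cycloaddition of an azomethine imine to an alkene.

What do you see in the azomethine imine? You see a chain of three atoms: C8, N2 and N9. C8 is a methylene end, joined to N2 by a double bond. N2 carries a methyl group and the formal positive charge. N9 carries the formal negative charge and a trifluoroacetyl group, attached through its carbonyl carbon. And the alkene? Its two ends are unlike. C4 is a methylene end, while C7 carries a methyl group and a methylsulfonyl group, attached through sulfur.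

Which atoms meet? Follow the labels across the arrow and you find C8 joined to C4 and N9 joined to C7. The new bonds are C8-C4 and N9-C7, so two bonds form. What happens to the drawn double bonds? C8-N2 drops to a single bond, and C4-C7 drops to a single bond.

What is new in the product? You now have a five-membered ring made of C7, N9, N2, C8 and C4. The formal charges on N2 and N9 are gone, C8 and C4 are neighbouring methylene groups, and C7 is a quaternary centre of defined configuration, bearing the methyl group, the methylsulfonyl group, N9 and C4.

B3LYP-D3(BJ)/def2-SVP for energies, geometries and harmonic frequencies alike, ideal gases at 298.15 K and 1 atm each; in this class two molecules meet at the saddle point, and barriers count from the separated molecules. This step's numbers are for its exo transition state, which lies above the endo one. Zero-point energy, thermal enthalpy and entropy all change on the way up; the first two changes, and minus the temperature times the third, make the electronic barrier a free energy of activation. The electronic barrier of this step, 4.4 kcal/mol, becomes 20.4 kcal/mol in free energy: the correction amounts to +16.0 kcal/mol. By itself the entropy term is +15.3 kcal/mol: two molecules that moved freely are one unit at the saddle point, and that motion is now vibration. 101 of this class's steps give a median correction of +14.6 kcal/mol; their middle four fifths span +13.8 kcal/mol to +15.4 kcal/mol; the step told here lies over that range. To estimate a further step of this class, add 14.6 kcal/mol to its electronic barrier and expect to be within 0.8 kcal/mol, as for at least four in five counted steps. The rule's answer for this step is 19.0 kcal/mol, the calculated barrier 20.4 kcal/mol; they part by 1.4 kcal/mol: outside the margin. This step's electronic barrier is better taken from ωB97M-V/def2-TZVP, which on the same geometries gives 13.3 kcal/mol.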